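Notes to self on one forecast and the calculation behind it. The forecaster could see the two drawn reactants, the drawn product, the list of bonds that change, and the level and medium asked about. It could see no energy, no length and no bond order.

The structures first. Partner A is `C=C[N:6]=[N+:1]=[N-:2]`, which bears N1, N2 and N6, and partner B is `[CH2:7]=[C:8](C)[N+](=O)[O-]`, which bears C7 and C8. The whole reaction with labels is `C=C[N:6]=[N+:1]=[N-:2].C[C:8]([N+](=O)[O-])=[CH2:7]>>C=C[N:6]1[N:1]=[N:2][CH2:7][C@@:8]1(C)[N+](=O)[O-]`. In partner A the three nitrogens stand in a row, N6 then N1 then N2, and N6 carries the vinyl group. In partner B the carbon C8 carries the methyl group and the nitro group, and C7 is the methylene end. N6-C8 forms and N2-C7 forms, so a ring closes. The drawn product is a ring of five atoms in which C8 has four substituents that are not hydrogen.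

Now the forecast. The forecaster reasoned that the nitro group pulls electron density out of the alkene. It reasoned that the main orbital interaction would therefore run from the filled orbital of the azide into the empty orbital of the alkene. The forecaster thought that this empty orbital has its biggest lobe on the methylene end, so the bond made there should be the shorter of the two at the saddle point. The bond to the carbon with methyl and nitro was expected to be considerably longer, since the forecaster pictured that carbon as encumbered and as having the smaller coefficient. For the barrier the forecaster argued that the nitro group would bring the electronic part down, while the entropy given up on joining two molecules would add to the free energy. The forecaster concluded that the transition state should be early, because it thought the reaction exergonic and expected both new bonds to be still away from their final lengths.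

On to the computed saddle point, geometry before energy. The reacting atoms form a ring of five atoms there, and the optimised structure has a single imaginary frequency of 397i cm-1. For the bond at the substituted carbon the optimisation gives N6-C8 at 2.17 Å at the transition state. The forecast of 2.48 Å for N6-C8 came out 0.31 Å too long. The other new bond is found with N2-C7 at 2.03 Å. On that second distance: the forecast of 2.12 Å for N2-C7 came out 0.09 Å too long, which counts as a hit. For reference, the finished ring has N6-C8 at 1.43 Å at the product end of the path and N2-C7 at 1.47 Å.

How far have the bonds come? A convention is needed for that: the charges are IAO charges and the bond orders are of Wiberg's kind, in the IAO basis, at B3LYP-D3(BJ)/def2-SVP. With it, N6-C8 stands at 28% of its change in bond order at the transition state, and N2-C7 stands at 42% of its change in bond order. As a single figure, the two forming bonds have made 35% of their change in bond order on average. About the course of the changes, along the path the bonds change in one stage. Where the saddle point lies on the path: the blind forecast that the transition state would be early holds: the saddle point is early.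

Energies next, and the bookkeeping has to be fixed once: energies are given in free energy (low modes after Grimme, 1 M) at ωB97M-V/def2-TZVP//B3LYP-D3(BJ)/def2-SVP in the gas phase, unless something else is named, and a barrier is counted from the separated molecules. The split of the electronic barrier into its parts is worth writing down: the 22.9 kcal/mol of electronic energy to distort partner A, the 8.8 kcal/mol of electronic energy to distort partner B and the electronic interaction energy of -19.4 kcal/mol between them add up to the barrier of 12.3 kcal/mol in electronic energy above the separated molecules at B3LYP-D3(BJ)/def2-SVP in the gas phase. For the overall change from reactants to ring, the calculation finds a -16.0 kcal/mol reaction energy in free energy (low modes after Grimme, 1 M) between the separate, relaxed molecules of the two sides at ωB97M-V/def2-TZVP//B3LYP-D3(BJ)/def2-SVP in the gas phase. The climb to the saddle point comes out as a barrier of 30.9 kcal/mol in free energy (low modes after Grimme, 1 M) above the separated molecules at ωB97M-V/def2-TZVP//B3LYP-D3(BJ)/def2-SVP in the gas phase. Against this number, the blind forecast of 25.0 kcal/mol for the barrier in free energy (low modes after Grimme, 1 M) above the separated molecules at ωB97M-V/def2-TZVP//B3LYP-D3(BJ)/def2-SVP in the gas phase came out 5.9 kcal/mol too low.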